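`CC[C@@H]1[C@@H](C=O)[C@H:3]2[CH:6]=[CH:7][C@@H:1]1[N:9]=[N:8]2>>CC[C@@H]1[C@@H](C=O)[CH:3]=[CH:6][CH:7]=[CH:1]1.[N:9]#[N:8]`

`CO[C@H]1[C@H](C=O)[C@@H:3]2[CH:6]=[CH:7][C@H:1]1[N:9]=[N:8]2>>CO[C@H]1[C@H](C=O)[CH:3]=[CH:6][CH:7]=[CH:1]1.[N:9]#[N:8]`

Taken from left to right as drawn, each of the two reactions is a retro-Diels-Alder loss of dinitrogen from the bridged adduct of an azine and an alkene or allene.

Same frame in the ethyl member and the methoxy member. The left-hand side is one bridged molecule: a six-membered carbon ring with a C6-C7 double bond, spanned from C1 to C3 by N9 and N8, which are doubly bonded to each other. The right-hand side is two separate molecules: a cyclohexadiene ring and dinitrogen, made of N9 and N8. Gone on the right-hand side are C1-N9 and N8-C3, the two bonds that tie the nitrogen bridge to the ring. New on the right-hand side are the double bonds C1-C7 and C3-C6 and the triple bond N9-N8, while C6-C7 drops to a single bond.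

The one changed group: the ethyl member has an ethyl group where the methoxy member has a methoxy group. On the left-hand side the group stands on the ring carbon bonded to C1, next to an atom whose bonds change. On the right-hand side it stands on that same ring carbon, next to C1, now an end of the diene. In the methoxy member the atom bonded to this ring carbon is the group's oxygen; in the ethyl member it is a methylene carbon.

Neither the kind of energy nor the medium changes: each number is an electronic reaction energy in the gas phase; a difference of 1.0 kcal/mol or less is too close to call; above that, the lower reaction energy is the more negative or less positive one; reactants and products keep the structures optimised at B3LYP-D3(BJ)/def2-SVP, at whichever level their energy is computed; right-hand side less left-hand side, taken between the separate, relaxed molecules of the two sides: that is either member's reaction energy.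

At B3LYP/def2-SVP the reaction energy of the ethyl member is -38.8 kcal/mol and that of the methoxy member -40.0 kcal/mol; the methoxy member's reaction energy is the lower of the two, by 1.2 kcal/mol.

For the reaction energy at B3LYP-D3(BJ)/def2-SVP the calculation returns -34.0 kcal/mol for the ethyl member and -34.5 kcal/mol for the methoxy member: a difference of 0.5 kcal/mol, too close to call.

The difference, the methoxy member's reaction energy less the ethyl member's, is itself a reaction energy: that of a formal exchange, the methoxy member's reaction run forwards and the ethyl member's run backwards.

As the level changes, the ethyl member's reaction energy shifts by +4.8 kcal/mol, the methoxy member's by +5.5 kcal/mol: the difference goes from -1.2 kcal/mol to -0.5 kcal/mol, a change of 0.7 kcal/mol.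

For 416 counted pairs from 385 reactions of the class, a reaction energy shifts by 5.3 kcal/mol in the median, a difference by 0.3 kcal/mol (sizes only); eight in ten differences change by 0.6 kcal/mol at most; a lower member is named at B3LYP/def2-SVP in 199 pairs; at B3LYP-D3(BJ)/def2-SVP that member stays lower in 170, gives way in none, and the call is too close in 29; the pairs counted for the class include this pair.

For a pair of the class that was not counted, the difference at B3LYP/def2-SVP serves as the estimate at B3LYP-D3(BJ)/def2-SVP, to within 0.6 kcal/mol eight times out of ten; of the 199 ranked pairs the ranking survives in 170; a difference changes by 0.3 kcal/mol in the median, a reaction energy on its own shifts by 5.3 kcal/mol: at least twice as much; whether either level is right in itself, these counts do not say.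

For this pair the rule is off by 0.7 kcal/mol, a miss outside the 0.6 kcal/mol that covers eight pairs in ten; at B3LYP/def2-SVP the lower reaction energy belongs to the methoxy member; at B3LYP-D3(BJ)/def2-SVP the call is too close.

How often such an estimate holds was counted on some computed cases of the class; for further cases it may hold less often.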